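`[CH:2]#[N+:9][O-:7].COC[C:6](C(F)F)=[O:8]>>COC[C@@:6]1(C(F)F)[O:7][N:9]=[CH:2][O:8]1`

`Cl[C:2]#[N+:9][O-:7].COC[C:6](C(F)F)=[O:8]>>COC[C@@:6]1(C(F)F)[O:7][N:9]=[C:2](Cl)[O:8]1`

Read from left to right, both reactions drawn here are of one class: each is a 1,3-dipolar cycloaddition of a nitrile oxide to a carbonyl group.

The carbonyl partner is the same molecule in both reactions, `COC[C:6](=[O:8])C(F)F`: a ketone whose carbonyl carbon C6 bears a methoxymethyl group and a difluoromethyl group, with O8 as its carbonyl oxygen. The nitrile oxide in each reaction is the chain C2, N9, O7, drawn with a triple bond between C2 and N9, a positive formal charge on N9 and a negative one on O7. The bond changes are the same in the hydrogen member and the chloro member. Two new bonds form, C2-O8 and O7-C6. No bond is drawn as breaking outright: O8-C6 drops to a single bond, and C2-N9 goes from triple to double. The one group that differs sits on C2, where the hydrogen member has a hydrogen atom and the chloro member a chlorine atom. C2 is thus an atom that gains a bond, and the changed group stands directly on it. Each product is a neutral ring of five atoms, running C6, O7, N9, C2, O8, with a double bond between N9 and C2. In it, C6 still bears the methoxymethyl and difluoromethyl groups, and C2 its hydrogen or chlorine atom.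

Two barriers that lie 1.0 kcal/mol or less apart count as too close to call; the two barriers have one kind of zero: the separated molecules; every barrier below is an electronic energy at B3LYP-D3(BJ)/def2-SVP; each structure is the one optimised in the gas phase, and the solvent model is laid on it by a single point.

In the gas phase the barrier is 10.3 kcal/mol for the hydrogen member and 4.1 kcal/mol for the chloro member; the gap is 6.2 kcal/mol, and the lower barrier is the chloro member's.

In a conductor-like polarizable continuum model of toluene, the hydrogen member has a barrier of 11.4 kcal/mol and the chloro member one of 5.8 kcal/mol: the chloro member has the lower one, by 5.6 kcal/mol.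

From the gas phase to the conductor-like model of toluene the hydrogen member's barrier moves by +1.1 kcal/mol and the chloro member's by +1.7 kcal/mol: the gap (the chloro member's barrier less the hydrogen member's) goes from -6.2 kcal/mol to -5.6 kcal/mol and so moves by 0.6 kcal/mol.

For the 38 pairs counted in this class, which 39 reactions make up, 1.4 kcal/mol is the median size of a barrier's move and 0.2 kcal/mol that of a gap's; eight of ten gaps move by 0.3 kcal/mol or less; of the 33 pairs whose gap is called in the gas phase, the order is kept in the conductor-like model of toluene by 32, turned round by none and too close to call for 1; this pair is one of those counted.

For a further pair of this class, what the gap is in the gas phase serves as the estimate in the conductor-like model of toluene, and 0.3 kcal/mol is what eight of ten keep within; a barrier by itself moves by 1.4 kcal/mol in the median, at least twice as far as a gap (0.2 kcal/mol); none of these numbers says how accurate the continuum model is.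

This pair's own move of the gap, 0.6 kcal/mol, lies beyond the 0.3 kcal/mol of eight in ten; the chloro member has the lower barrier in the gas phase and in the conductor-like model of toluene alike: the order holds.

How often such an estimate holds was counted on some computed cases of the class; for further cases it may hold less often.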